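The question is how high the barrier of the step `[H]/N=C(C)\[C:3](C)=[N:7]/[CH:9]=[C:4](C)C>>[H]/N=C(/C)[C:3]1(C)[N:7]=[CH:9][C:4]1(C)C` is, and how far that number differs from level to level when the structures stay the same.

Start from the atoms as drawn. C3 carries a methyl group, and its other carbon neighbour is the carbon of an imine whose nitrogen bears hydrogen; that imine carbon has a methyl group of its own. C3 is doubly bonded to N7, and N7 is singly bonded to C9. C9 carries one hydrogen and is doubly bonded to C4, and C4 carries two methyl groups. The reacting atoms are therefore a chain of four, C3, N7, C9 and C4, with a double bond at each end. Joining the two ends of this chain, C3-C4 forms, and the product holds a ring of four atoms. In the same step C3-N7 drops to a single bond, C4-C9 drops to a single bond and C9-N7 rises to a double bond. The transition state has these same four atoms in a ring.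

The saddle point and the minima on both sides were optimised at B3LYP-D3(BJ)/def2-SVP in gas phase. The other levels, B3LYP/def2-SVP, M06-2X/def2-TZVP and ωB97M-V/def2-TZVP, are single points on those geometries. Three questions stay open. What does going from the level of the geometries to each of the others do to the barrier? What are the barriers themselves? And what are the reaction energies?

What follows is electronic energy at B3LYP-D3(BJ)/def2-SVP in the gas phase wherever nothing else is named, with each barrier counted from the minimum at the reactant end of the path.

Begin with the level that shares the basis set of the geometries. In electronic energy in the gas phase, the change from B3LYP-D3(BJ)/def2-SVP to B3LYP/def2-SVP//B3LYP-D3(BJ)/def2-SVP raises the barrier, counted from the minimum at the reactant end of the path, by 2.2 kcal/mol. The next level has another functional and another basis set. In electronic energy in the gas phase, the change from B3LYP-D3(BJ)/def2-SVP to M06-2X/def2-TZVP//B3LYP-D3(BJ)/def2-SVP moves the barrier, counted from the minimum at the reactant end of the path, by 0.8 kcal/mol, which counts as about the same. The remaining level differs from the level of the geometries in the same two respects. In electronic energy in the gas phase, the change from B3LYP-D3(BJ)/def2-SVP to ωB97M-V/def2-TZVP//B3LYP-D3(BJ)/def2-SVP moves the barrier, counted from the minimum at the reactant end of the path, by 0.3 kcal/mol, which counts as about the same.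

Now the barriers themselves, with the level of the geometries at the head. Keeping the structures of the saddle point and of the minima on both sides as B3LYP-D3(BJ)/def2-SVP gave them, the barrier in electronic energy above the minimum at the reactant end of the path in the gas phase is 37.8 kcal/mol at B3LYP-D3(BJ)/def2-SVP, 40.0 kcal/mol at B3LYP/def2-SVP, 38.6 kcal/mol at M06-2X/def2-TZVP and 37.6 kcal/mol at ωB97M-V/def2-TZVP.

The third question concerns the two ends of the path. The calculation gives a reaction energy in electronic energy between the minima at the two ends of the path at B3LYP-D3(BJ)/def2-SVP in the gas phase that comes to 10.5 kcal/mol. Beside it stands a reaction energy in electronic energy between the minima at the two ends of the path at B3LYP/def2-SVP//B3LYP-D3(BJ)/def2-SVP in the gas phase that comes to 12.1 kcal/mol. Next comes a reaction energy in electronic energy between the minima at the two ends of the path at M06-2X/def2-TZVP//B3LYP-D3(BJ)/def2-SVP in the gas phase that comes to 7.6 kcal/mol. The list closes with a reaction energy in electronic energy between the minima at the two ends of the path at ωB97M-V/def2-TZVP//B3LYP-D3(BJ)/def2-SVP in the gas phase that comes to 5.2 kcal/mol.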